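`COC(=O)[C:7]1=[C:5](C2OCCO2)[CH2:8][S:4](=O)(=O)[CH2:2]1`

Two methylene carbons, C2 and C8, flank the sulfur atom S4 in the reactant of `COC(=O)[C:7]1=[C:5](C2OCCO2)[CH2:8][S:4](=O)(=O)[CH2:2]1>>COC(=O)[C:7]([C:5](C1OCCO1)=[CH2:8])=[CH2:2].O=[S:4]=O`. As drawn, from left to right, this step is a cheletropic loss of sulfur dioxide from a 3-sulfolene to a diene. The reactant `COC(=O)[C:7]1=[C:5](C2OCCO2)[CH2:8][S:4](=O)(=O)[CH2:2]1` is a five-membered ring of one sulfur and four carbon atoms. Around this ring the sequence runs C2, S4, C8, C5, C7 and back to C2, with a double bond between C5 and C7 and two oxygen atoms doubly bonded to S4. C7, the neighbour of C2, bears a methyl ester group, attached through its carbonyl carbon. C5, the neighbour of C8, bears a dioxolane ring, attached through the carbon between its two oxygen atoms. Two molecules stand on the product side. The diene `[CH2:2]=[C:7]([C:5](=[CH2:8])C1OCCO1)C(=O)OC` is an open chain of four carbons in the sequence C2, C7, C5, C8. Its inner carbons, C7 and C5, bear the two substituents, while its methylene ends, C2 and C8, bear hydrogen alone. The second product, sulfur dioxide `O=[S:4]=O`, is a three-atom molecule with S4 between two oxygen atoms. The two bonds that break are C8-S4 and C2-S4, and S4 has no bond to carbon on the product side. C8-C5 rises to a double bond. C7-C2 rises to a double bond. C5-C7 drops to a single bond. The geometries come from B3LYP-D3(BJ)/def2-SVP and stay the same at both levels; reaction energies are differences between the separate, relaxed molecules of the two sides; the comparison is of electronic energies in the gas phase. From B3LYP-D3(BJ)/def2-SVP to ωB97M-V/def2-TZVP this step's reaction energy goes from 10.6 kcal/mol to 18.0 kcal/mol; that is a shift of +7.4 kcal/mol. Within the class, over 493 counted steps, shifts run from +7.6 kcal/mol to +10.1 kcal/mol in eight cases of ten, with a median of +8.8 kcal/mol; this step is among those counted and lies under that span. For a further step of this class, the estimate of the reaction energy at ωB97M-V/def2-TZVP is the value at B3LYP-D3(BJ)/def2-SVP plus 8.8 kcal/mol, with a margin of 1.3 kcal/mol (how far the span above reaches from its median); the margin tells how well the one level can stand in for the other in this class, not how accurate either is. This step by the rule: 10.6 kcal/mol plus 8.8 kcal/mol comes to 19.4 kcal/mol; the value computed at ωB97M-V/def2-TZVP is 18.0 kcal/mol; 1.4 kcal/mol apart, outside the margin.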